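`[H]/N=[CH:6]/[C:4](N)=[N:9]\[C-:3]=[NH2+]`

Two bonds carry this step. C3-H6 forms. C6-H6 breaks. That is a hydrogen going from one carbon to another inside one molecule.

I start from the reactant, `[H]/N=[CH:6]/[C:4](N)=[N:9]\[C-:3]=[NH2+]`. C6 is an imine carbon and it holds H6. C6 is bonded to C4. C4 bears an amino group and is drawn with a double bond to N9. N9 is bonded to C3. C3 is drawn with a negative formal charge, and the nitrogen next to it with a positive one. C3 has no hydrogen of its own as drawn.

Now the product, `N=[C:6]=[C:4](N)/[N:9]=[CH:3]/N`. The former H6 sits on C3. The formal charges are gone. C4-C6 rises to a double bond. C4-N9 drops to a single bond. N9-C3 rises to a double bond, and the bond from C3 to its terminal nitrogen drops to a single bond. C6 is now drawn with two double bonds, one to its nitrogen and one to C4.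

I trace the way round. H6, C6, C4, N9, C3, and back to H6. At the transition state the reacting atoms form a ring of five atoms.

What is open? Where on the path does the transition state lie? How far has each of the two bonds to H6 come there? Do the bonds change in one go or in separate stages? How high is the barrier?

I need conventions to read the numbers. On the bond measures, by bond order is meant the Wiberg bond order in the IAO basis, by charge the IAO charge. On the energies, energies are given in electronic energy at B3LYP-D3(BJ)/def2-SVP in the gas phase, unless something else is named, and a barrier is counted from the minimum at the reactant end of the path.

The stages come up now. In the calculation, along the path the bonds change in one stage.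

Now I walk the path from the reactant end and look for the top. There I want to see where H6 stands between its two carbons. I go to that point: 67% into the stretch of the path in which the bonds change, the electronic energy at B3LYP-D3(BJ)/def2-SVP in the gas phase stands at 22.8 kcal/mol above the minimum at the reactant end of the path; C3-H6 is 1.39 Å long (bond order 0.48), C6-H6 is 1.44 Å long (0.43). That is the spot I was looking for, as the transition state comes at 67% of the stretch of the path in which the bonds change.

How do the two bonds to H6 compare there? By the computed bond orders, at the transition state, C6-H6 and C3-H6 are about equally far along. And for the place of the saddle point itself, judged by how far the bond changes have come, the transition state is central.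

I also want the midpoint of each change. The calculation finds that C3-H6 reaches half of its change at 66% of the stretch of the path in which the bonds change. For the other bond, C6-H6 reaches half of its change at 65% of that stretch.

Next I go on toward the product end. What to look at there is H6 again, its distance to C6 and its bond to C3. I take a point close to the end of the stretch: 98% into the stretch of the path in which the bonds change, the electronic energy at B3LYP-D3(BJ)/def2-SVP in the gas phase stands at 10.6 kcal/mol above the minimum at the reactant end of the path; C3-H6 is 1.12 Å long (bond order 0.85), C6-H6 is 2.06 Å long (0.06).

What remains is the height of the climb. The path's own top corresponds to a barrier in electronic energy above the minimum at the reactant end of the path at B3LYP-D3(BJ)/def2-SVP in the gas phase that comes to 22.8 kcal/mol. Single-point energies on the same geometries yield a barrier in electronic energy above the minimum at the reactant end of the path at ωB97M-V/def2-TZVP//B3LYP-D3(BJ)/def2-SVP in the gas phase that comes to 23.7 kcal/mol.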